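`C/[N:5]=[N+:3](\C)[N-:1]C(=O)C(F)(F)F.Br[C:8]#[CH:9]>>C[N:5]1[N:3](C)[N:1](C(=O)C(F)(F)F)[C:8](Br)=[CH:9]1`

`C/[N:5]=[N+:3](\C)[N-:1]c1cccc(Cl)c1.Br[C:8]#[CH:9]>>C[N:5]1[N:3](C)[N:1](c2cccc(Cl)c2)[C:8](Br)=[CH:9]1`

One class holds both reactions shown: taken from left to right as drawn, either one is a 1,3-dipolar cycloaddition of an azimine to an alkyne.

Same in both the trifluoroacetyl member and the 3-chlorophenyl member: the alkyne on the left-hand side, with bromine on C8 and hydrogen on C9, and the azimine chain N5, N3, N1, with a methyl group on N5 and another on N3. On the left-hand side N3 carries the formal positive charge and N1 the formal negative charge, N5-N3 is drawn as a double bond, and C9-C8 is a triple bond. The right-hand side of each member is one molecule with a ring of five atoms, running N1, N3, N5, C9, C8, and it has no formal charges. Two bonds form, the same two in both members: N5-C9 and N1-C8. N5-N3 drops to a single bond, and C9-C8 is a double bond on the right-hand side. No link between two atoms is gone. The one group changed is the one on N1. In the trifluoroacetyl member, N1 bears a carbonyl carbon that carries an oxygen and a trifluoromethyl group. In the 3-chlorophenyl member, N1 bears a carbon of a benzene ring, with the chlorine further off at the meta position. On both sides of each reaction the group stands directly on N1, an atom whose bonds change, and on the right-hand side it is next to C8.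

Reactants and products keep the structures optimised at B3LYP-D3(BJ)/def2-SVP, at whichever level their energy is computed; neither the kind of energy nor the medium changes: each number is an electronic reaction energy in the gas phase; reaction energies are ranked with their signs, the more negative being the lower, and not ranked at 1.0 kcal/mol or less apart; for both members the reaction energy is taken between the separate, relaxed molecules of the two sides, right-hand side less left-hand side.

The reaction energies at B3LYP-D3(BJ)/def2-SVP are -65.5 kcal/mol (the trifluoroacetyl member) and -69.3 kcal/mol (the 3-chlorophenyl member): a difference of 3.8 kcal/mol, and the 3-chlorophenyl member lies lower.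

The trifluoroacetyl member has a reaction energy of -62.8 kcal/mol at ωB97M-V/def2-TZVP, the 3-chlorophenyl member one of -69.2 kcal/mol: a difference of 6.4 kcal/mol, and the 3-chlorophenyl member lies lower.

The difference, the 3-chlorophenyl member's reaction energy less the trifluoroacetyl member's, is what a formal exchange would cost or give: the 3-chlorophenyl member's reaction forwards together with the trifluoroacetyl member's backwards.

The trifluoroacetyl member's reaction energy shifts by +2.7 kcal/mol between B3LYP-D3(BJ)/def2-SVP and ωB97M-V/def2-TZVP; the 3-chlorophenyl member's shifts by +0.1 kcal/mol; the difference between the two changes by 2.6 kcal/mol, from -3.8 kcal/mol to -6.4 kcal/mol.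

For 570 pairs from 377 reactions of the class, 1.1 kcal/mol is the median size of a difference's change, 1.6 kcal/mol that of a reaction energy's shift; in eight pairs out of ten the change is 2.0 kcal/mol or less; 447 pairs can be ranked at B3LYP-D3(BJ)/def2-SVP, and at ωB97M-V/def2-TZVP the ranking is unchanged in 417, reversed in 1 and lost, as too close, in 29; that count includes this pair.

If the pair is a new one of this class, the difference at B3LYP-D3(BJ)/def2-SVP serves as the estimate at ωB97M-V/def2-TZVP, to within 2.0 kcal/mol eight times out of ten; of the 447 ranked pairs the ranking survives in 417; for a single reaction energy the median shift is 1.6 kcal/mol, above the difference's 1.1 kcal/mol yet under two times that; whether either level is right in itself, these counts do not say.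

Held against that rule, this pair's difference changes by 2.6 kcal/mol, outside the rule's 2.0 kcal/mol; and the 3-chlorophenyl member keeps the lower reaction energy from B3LYP-D3(BJ)/def2-SVP to ωB97M-V/def2-TZVP.

How often such an estimate holds was counted on some computed cases of the class; for further cases it may hold less often.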